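Which bonds are new on the product side of `CCC[N:9]([CH:2]=[O:1])[Si:4](C)(C)C>>CCC/[N:9]=[CH:2]/[O:1][Si:4](C)(C)C`, which are gone, and what sits at the reacting atoms? On the left, `CCC[N:9]([CH:2]=[O:1])[Si:4](C)(C)C` is a formamide: N9 carries a propyl group, the formyl carbon C2 and the silicon Si4 of a trimethylsilyl group, while C2 carries a hydrogen and the doubly bonded oxygen O1. The step drawn here, read from left to right, is a 1,3-shift of a silyl group from nitrogen to oxygen. The product, `CCC/[N:9]=[CH:2]/[O:1][Si:4](C)(C)C`, is a trimethylsilyl imidate with the same formula as the reactant. Si4 passes from N9 to O1 and takes its three methyl groups with it. Si4-O1 is the new bond, and Si4-N9 is lost. Silicon's old and new partners, N9 and O1, are both bonded to C2 on each side of the step. N9-C2, a single bond in the reactant, rises to a double bond. C2-O1, a double bond in the reactant, drops to a single bond. O1, bonded to C2 alone on the left, has C2 and Si4 as its two neighbours on the right. N9, with three neighbours on the left, has two on the right: the propyl group and C2. Neither molecule carries a formal charge. By reaction energy is meant the difference between the reactant and the product, each at its lowest located minimum; the comparison is of electronic energies in the gas phase; one set of geometries, optimised at B3LYP-D3(BJ)/def2-SVP, serves both levels. This step's reaction energy reads 4.4 kcal/mol at B3LYP-D3(BJ)/def2-SVP and 2.6 kcal/mol at B3LYP-D3(BJ)/def2-TZVP: a shift of -1.8 kcal/mol. Among the 198 steps counted for this class, shifts run from -2.3 kcal/mol to -1.5 kcal/mol in eight cases of ten, with a median of -1.7 kcal/mol; among those counted, this step lies inside that span. On a further step of the class, the reaction energy at B3LYP-D3(BJ)/def2-TZVP is estimated as the one at B3LYP-D3(BJ)/def2-SVP less 1.7 kcal/mol, give or take 0.6 kcal/mol, that span's farthest reach from its median; it is the shift's spread that the margin measures: how near either level comes to the true value is another matter. Applied to this step, the rule turns 4.4 kcal/mol into 2.7 kcal/mol (less 1.7 kcal/mol); the value computed at B3LYP-D3(BJ)/def2-TZVP is 2.6 kcal/mol; the difference, 0.1 kcal/mol, is inside the margin.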